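What changes between the two sides of this step, atom by atom?

Good question; let us take it slowly, from the groups at the reacting atoms in `[CH:9]#[N+:3][S-:7].C[C:6](C)=[CH:8]c1cccnc1>>C[C:6]1(C)[S:7][N:3]=[CH:9][C@@H:8]1c1cccnc1`. As drawn, from left to right, this step is a 1,3-dipolar cycloaddition of a nitrile sulfide to an alkene.

In the first molecule, `[CH:9]#[N+:3][S-:7]`, C9 carries one hydrogen and a triple bond to N3, and N3 carries S7. N3 bears a formal positive charge and S7 a formal negative one. In the second molecule, `C[C:6](C)=[CH:8]c1cccnc1`, C6 carries two methyl groups, C8 carries one hydrogen and a pyridine ring, and these two carbons share a double bond. That ring is joined to C8 through a carbon with one further ring carbon between it and the ring nitrogen.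

Now the product side, `C[C:6]1(C)[S:7][N:3]=[CH:9][C@@H:8]1c1cccnc1`. It is a single molecule, built on a five-membered ring of one sulfur, one nitrogen and three carbons. Two bonds are new: C9-C8 joins the carbon of the nitrile sulfide to the carbon bearing the pyridine ring, and S7-C6 joins the sulfur to the carbon bearing the methyl groups. No bond is gone outright: C8-C6 drops to a single bond, and C9-N3, triple on the left, is a double bond on the right. The product shows no formal charges on N3 and S7, and C8 is drawn there as a stereocentre of set configuration.

The two levels differ in how the energy is computed, not in the structures: the geometries are those of B3LYP-D3(BJ)/def2-SVP; a reaction energy is the difference between the separate, relaxed molecules of the two sides; electronic energies in the gas phase are used throughout. For this step the calculation gives a reaction energy of -45.8 kcal/mol at M06-2X/def2-TZVP and of -51.8 kcal/mol at ωB97M-V/def2-TZVP, a shift of -6.0 kcal/mol. In this class, with 792 steps counted, the shift has its median at -6.0 kcal/mol; -6.6 kcal/mol to -5.3 kcal/mol holds eight of ten; among those counted, this step lies inside that span. For a further step in this class, the reaction energy at ωB97M-V/def2-TZVP is estimated as the one at M06-2X/def2-TZVP less 6.0 kcal/mol, give or take 0.7 kcal/mol (how far that span reaches from its median); it is the shift's spread that the margin measures: how near either level comes to the true value is another matter. Worked on this step, -45.8 kcal/mol less 6.0 kcal/mol makes -51.8 kcal/mol: the value at ωB97M-V/def2-TZVP, to the tenth.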